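A: Take the step as drawn: `O=C(NC1CCCCC1)c1c[n:5]c2c(cccc2C)c1O.C[CH2:6][Br:4]>>c1cc(C)c2[n+:5]([CH2:6]C)cc(c(O)c2c1)C(NC1CCCCC1)=O.[Br-:4]`. N5 is a ring nitrogen with two ring neighbours: a carbon bearing one hydrogen and a ring-fusion carbon. The next carbon beyond the hydrogen-bearing one carries the amide group with its cyclohexyl ring, and the next carbon beyond the fusion atom carries a methyl group. C6 is a methylene group bearing a methyl group and Br4.

B: Which bonds change?

A: N5-C6 forms and C6-Br4 breaks. In the products, N5 has a positive formal charge and bromide stands alone as an anion. In kind, the step is a halide displacement at carbon by the ring nitrogen of a pyridine-type ring.

B: How high is the saddle point between those two sides? Is that one number, or does it change with the kind of energy and with the zero of the count?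

A: Barriers start from the isolated molecules, in gas-phase electronic energy, where nothing else is named. Energies and geometries were obtained with a neural network potential named OrbMol v2. In the calculation, this step has a barrier of 31.6 kcal/mol, in electronic energy, above the isolated molecules. The path was followed from a single starting conformer.

B: That is the bare electronic number. What comes with free energy, and what does the treatment of low modes mean?

A: In the treatment after Grimme, each vibration's entropy lies between that of a harmonic oscillator and that of a free rotor, the softer vibrations lying closer to the rotor, while zero-point energy and enthalpy stay harmonic. On the scale of free energy (low modes treated after Grimme, 298 K, 1 atm), the barrier from the separate molecules lies 14.2 kcal/mol higher than in electronic energy. The step then has a barrier of 45.8 kcal/mol, in free energy, above the separated molecules.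

B: And the zero? Where else can the count begin?

A: The same saddle point carries a barrier of 37.5 kcal/mol, in electronic energy, above the complex of the two partners. The electronic barrier is 5.9 kcal/mol higher from the complex of both partners than from the separate molecules.

B: And the free-energy figure on that count?

A: The saddle point carries a barrier of 39.1 kcal/mol, in free energy, above the two partners' complex. The potential was trained to match ωB97M-V/def2-TZVPD.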